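`CC/[N:2]=[C:8](\C)[CH-:6][N+:7]#[C:4]c1ccoc1`

As drawn, N2 carries an ethyl group and is doubly bonded to C8, which carries a methyl group. C8 is joined to C6, a carbon with one hydrogen and a formal negative charge. C6 is joined to N7, which has a formal positive charge and a triple bond to C4, and C4 carries a furan ring. The chain runs from N2 through C8, C6 and N7 to C4, with a reacting atom at each end. In full, the step is `CC/[N:2]=[C:8](\C)[CH-:6][N+:7]#[C:4]c1ccoc1>>CC[n:2]1[c:8](C)[cH:6][n:7][c:4]1-c1ccoc1`. As drawn, from left to right, this step is a ring closure of a C-imidoyl nitrile ylide to an imidazole. The one bond that forms is C4-N2. C8-N2 drops to a single bond and C6-C8 rises to a double bond, while C4-N7, drawn as a triple bond in the reactant, ends up as a double bond inside the ring. The product as drawn holds a five-membered ring with the furan ring attached to it, and the two formal charges of the reactant are gone.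

The saddle point of this closure and the minima on both sides were optimised at B3LYP-D3(BJ)/def2-SVP, and each other level here is a single point on those geometries. How high is the barrier at the level of the geometries? How far does the number differ at the other levels? Here, unless something else is named, barriers are counted from the minimum at the reactant end of the path and given in electronic energy, in the gas phase, at B3LYP-D3(BJ)/def2-SVP.

The shifts come before the values. For the first single point, in electronic energy in the gas phase, the change from B3LYP-D3(BJ)/def2-SVP to B3LYP/def2-SVP//B3LYP-D3(BJ)/def2-SVP raises the barrier, counted from the minimum at the reactant end of the path, by 1.4 kcal/mol. For the second, in electronic energy in the gas phase, the change from B3LYP-D3(BJ)/def2-SVP to PBE0-D3(BJ)/def2-SVP//B3LYP-D3(BJ)/def2-SVP moves the barrier, counted from the minimum at the reactant end of the path, by 0.1 kcal/mol: the two values count as about the same.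

Now the values themselves, beginning at the level of the geometries, where the closure has a barrier of 1.1 kcal/mol in electronic energy above the minimum at the reactant end of the path at B3LYP-D3(BJ)/def2-SVP in the gas phase. The first single point yields a barrier of 2.5 kcal/mol in electronic energy above the minimum at the reactant end of the path at B3LYP/def2-SVP//B3LYP-D3(BJ)/def2-SVP in the gas phase. The second yields a barrier of 1.0 kcal/mol in electronic energy above the minimum at the reactant end of the path at PBE0-D3(BJ)/def2-SVP//B3LYP-D3(BJ)/def2-SVP in the gas phase. A third single point completes the set with a barrier of 2.1 kcal/mol in electronic energy above the minimum at the reactant end of the path at M06-2X/def2-TZVP//B3LYP-D3(BJ)/def2-SVP in the gas phase.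

The other end of the path raises a question of its own: what separates the open chain from the closed ring in energy, and how far does that number differ across the same levels? The level of the geometries has a reaction energy that comes to -62.4 kcal/mol in electronic energy between the minima at the two ends of the path at B3LYP-D3(BJ)/def2-SVP in the gas phase. The first single point has a reaction energy that comes to -59.4 kcal/mol in electronic energy between the minima at the two ends of the path at B3LYP/def2-SVP//B3LYP-D3(BJ)/def2-SVP in the gas phase. The second has a reaction energy that comes to -69.6 kcal/mol in electronic energy between the minima at the two ends of the path at PBE0-D3(BJ)/def2-SVP//B3LYP-D3(BJ)/def2-SVP in the gas phase. The third has a reaction energy that comes to -67.2 kcal/mol in electronic energy between the minima at the two ends of the path at M06-2X/def2-TZVP//B3LYP-D3(BJ)/def2-SVP in the gas phase.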